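Which bonds have to be made and broken in `[CH2:8]=[NH+:3][CH2-:9].CCO[C:7](C)=[CH2:4]>>CCO[C@:7]1(C)[CH2:9][NH:3][CH2:8][CH2:4]1`? As drawn, from left to right, this step is a 1,3-dipolar cycloaddition of an azomethine ylide to an alkene. Two bonds form, C8-C4 and C9-C7. What do you have at those atoms? The ylide `[CH2:8]=[NH+:3][CH2-:9]` is a chain of three heavy atoms: the methylene carbon C8 is doubly bonded to N3, which carries a hydrogen and the positive charge, and N3 is singly bonded to C9, a methylene carbon with the negative charge. The alkene `CCO[C:7](C)=[CH2:4]` has a bare methylene end at C4, while its other end, C7, carries a methyl group and an ethoxy group. What gives way? C8-N3 drops to a single bond, and C4-C7 drops to a single bond. What is new in `CCO[C@@:7]1(C)[CH2:4][CH2:8][NH:3][CH2:9]1`? You get a five-membered ring, N3 is a neutral nitrogen that keeps its hydrogen, and C7 is a stereocentre bearing the methyl and ethoxy groups.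

The geometries come from B3LYP-D3(BJ)/def2-SVP; the barriers, electronic energies in the gas phase, count from the separated molecules. This step's numbers are for its exo transition state. Endo and exo go by the alkene's methyl group here, and not by its ether group. From B3LYP/def2-SVP to B3LYP-D3(BJ)/def2-SVP this step's barrier goes from 14.7 kcal/mol to 6.8 kcal/mol: by -7.9 kcal/mol. That move has a median of -9.1 kcal/mol in its class (61 steps computed alike) and runs from -10.1 kcal/mol to -7.9 kcal/mol in eight of ten: this step lies at the upper edge of that span. What carries over to a next step computed alike is the barrier at B3LYP/def2-SVP plus the class's median, with an allowance of 1.2 kcal/mol, as an estimate of the barrier at B3LYP-D3(BJ)/def2-SVP: of the steps counted, eight of ten or more bear that out. Left as it stands, this step's 14.7 kcal/mol at B3LYP/def2-SVP lies 7.9 kcal/mol from its barrier at B3LYP-D3(BJ)/def2-SVP; with the median added the sum reads 5.6 kcal/mol and misses by 1.2 kcal/mol: within the allowance. The 61 steps counted do not include this step.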